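Picture somebody handed only two drawings, with no computer in reach. The forecaster thought at once of a ring: it pictured the two hydrogen atoms bridging the ends of the conjugated chain, so that the reacting atoms would close a cycle. Let us look at what you can read off the drawings yourself. The reactants are `[H]/[N:9]=[C:4](\C)[CH:2]=[C:1]=C` and `[H][H]`, and the product is the single molecule `C=[CH:1]/[CH:2]=[C:4](/C)[NH2:9]`. Which bonds must change? C1-Ha forms, N9-Hb forms, and Hb-Ha breaks. Inside the chain, C4-N9 drops to a single bond, C4-C2 rises to a double bond, and C2-C1 drops to a single bond. Count the reacting atoms, namely N9, C4, C2, C1, Ha and Hb, and you have a ring of six atoms at the transition state.

How high did the forecaster think the barrier would be? The forecaster reasoned that splitting a very strong bond between two hydrogen atoms should be costly when neither a metal nor a strongly polarised pair of acid and base is there to help. It thought that related additions of dihydrogen to plain dienes would set the scale. The forecaster argued that several features should bring the cost down from there. It reasoned that the lone pair on nitrogen could attack the antibonding orbital of dihydrogen. It thought that the central carbon of the cumulated unit could offer a pi orbital to accept the other hydrogen, so that the framework would need hardly any twisting. The forecaster expected the heat given off to help as well.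

And where did that heat come from, in its reasoning? The forecaster argued that a cumulated double bond and an imine would be consumed, and that two strong bonds to hydrogen plus the conjugation of a diene would be gained. From that release of energy the forecaster inferred an early transition state, and it expected both forming bonds to be clearly long there. The forecaster expected the forming bond to carbon to be somewhat longer than the forming bond to nitrogen.

Bond orders (Wiberg, IAO basis) and IAO charges are ours, at B3LYP-D3(BJ)/def2-SVP on the geometries of the RGD1 data set. The saddle point and the energies are that set's own: electronic energies at B3LYP-D3/TZVP in the gas phase, each side as the set optimised it, each molecule on its own. The set assigned the saddle point to this reaction with a trained classifier, and it reports no path followed from it at a DFT level.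

Begin with the geometry. What does the bond to carbon look like? The optimised saddle point has a C1-Ha distance of 1.69 Å at the transition state. On that distance, the forecast of 1.55 Å for C1-Ha was 0.14 Å too short, which counts as a hit. Now turn to nitrogen, where the same structure shows an N9-Hb distance of 1.49 Å. The forecast of 1.45 Å for N9-Hb was 0.04 Å too short, which counts as a hit. Between the two hydrogen atoms you find an Hb-Ha distance of 0.90 Å.

Lengths are one measure, and bond orders are another. In the calculation the two forming bonds appear as C1-Ha with a bond order of 0.27 and N9-Hb with a bond order of 0.32, while the breaking bond appears as Hb-Ha with a bond order of 0.57. The chain takes part too, and you can see it in C4-N9 with a bond order of 1.60, C4-C2 with a bond order of 1.26 and C2-C1 with a bond order of 1.55.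

How far has each bond come, set against its values in the reactants and in the product? For the forming pair: C1-Ha has made 29% of its change in bond order at the transition state, and N9-Hb has made 35% of its change in bond order. For the dihydrogen bond, Hb-Ha has made 43% of its change in bond order. Pooling them, the three forming and breaking bonds have made 36% of their change in bond order on average. As to the look of the saddle point, the blind forecast that the transition state would be early holds: the transition state is early.

Now the energies. For the balance of the two sides, the data set has a reaction energy that comes to -44.1 kcal/mol. The way back is a reverse barrier above the product that comes to 71.6 kcal/mol. What about the forward climb, the quantity you came for? The computed value is a barrier above the separate reactants that comes to 27.5 kcal/mol. Against that number, the blind forecast of 38.0 kcal/mol for the barrier was 10.5 kcal/mol too high.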